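`C/[N+:5]([CH2-:2])=[CH:9]\C#N.CC(=O)[C:3](C)=[CH2:1]`

Two bonds have to be made: C9-C1 forms and C2-C3 forms. Nothing is marked as breaking. The partners are `C/[N+:5]([CH2-:2])=[CH:9]\C#N` and `CC(=O)[C:3](C)=[CH2:1]`, and the product `CC(=O)[C@:3]1(C)[CH2:2][N:5](C)[C@H:9](C#N)[CH2:1]1` holds a five-membered ring in which N5 links C2 and C9. In the drawn structures C1-C3 drops to a single bond, and N5-C9 drops to a single bond as well. The transition state is endo, with the enone s-cis.

How high is the barrier? That question is incomplete until one knows which kind of energy is meant, from which zero, at which level and in which medium. The convention comes first: energies are given in electronic energy at ωB97M-V/def2-TZVP//B3LYP-D3(BJ)/def2-SVP in the gas phase, unless something else is named, and a barrier is counted from the separated molecules. Under it the saddle point has a barrier in electronic energy above the separated molecules at ωB97M-V/def2-TZVP//B3LYP-D3(BJ)/def2-SVP in the gas phase that comes to -3.0 kcal/mol.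

What does the zero-point energy do to this number? The answer is a barrier in electronic energy with zero-point energy above the separated molecules at ωB97M-V/def2-TZVP//B3LYP-D3(BJ)/def2-SVP in the gas phase that comes to -1.3 kcal/mol. And the thermal terms? They lead to a barrier in enthalpy above the separated molecules at ωB97M-V/def2-TZVP//B3LYP-D3(BJ)/def2-SVP in the gas phase that comes to -1.9 kcal/mol. What happens on the way to free energy? Here going from electronic energy to free energy (harmonic, 1 atm) at B3LYP-D3(BJ)/def2-SVP in the gas phase raises the barrier, counted from the separated molecules, by 14.9 kcal/mol, and the result is a barrier in free energy (harmonic, 1 atm) above the separated molecules at ωB97M-V/def2-TZVP//B3LYP-D3(BJ)/def2-SVP in the gas phase that comes to 11.9 kcal/mol. How are the low modes handled? The other treatment yields a barrier in free energy (low modes after Grimme, 1 atm) above the separated molecules at ωB97M-V/def2-TZVP//B3LYP-D3(BJ)/def2-SVP in the gas phase that comes to 12.3 kcal/mol. Which standard state applies? For a dissolved species the standard state of a free energy is a fixed concentration of one mole per litre, in place of the fixed pressure used for a gas. With that state one finds a barrier in free energy (low modes after Grimme, 1 M) above the separated molecules at ωB97M-V/def2-TZVP//B3LYP-D3(BJ)/def2-SVP in the gas phase that comes to 10.4 kcal/mol.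

What do other levels say on the same geometries? Side by side, keeping the structures of the saddle point and of the minima on both sides as B3LYP-D3(BJ)/def2-SVP gave them, the barrier in electronic energy above the separated molecules in the gas phase is -6.8 kcal/mol at B3LYP-D3(BJ)/def2-SVP, -7.0 kcal/mol at B3LYP-D3(BJ)/6-31G(d), -4.7 kcal/mol at M06-2X/6-311+G(d,p) and -3.0 kcal/mol at ωB97M-V/def2-TZVP. Against the geometry's own level, going from B3LYP-D3(BJ)/def2-SVP to B3LYP-D3(BJ)/6-31G(d)//B3LYP-D3(BJ)/def2-SVP, in electronic energy in the gas phase, moves the barrier, counted from the separated molecules, by 0.3 kcal/mol, which counts as about the same. Likewise, going from B3LYP-D3(BJ)/def2-SVP to M06-2X/6-311+G(d,p)//B3LYP-D3(BJ)/def2-SVP, in electronic energy in the gas phase, raises the barrier, counted from the separated molecules, by 2.1 kcal/mol.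

What does a medium do? For toluene, going from the gas phase to a conductor-like polarizable continuum model of toluene at B3LYP-D3(BJ)/def2-SVP, in electronic energy, raises the barrier, counted from the separated molecules, by 1.2 kcal/mol, while going from the gas phase to the SMD (solvation model based on density) continuum model of toluene at B3LYP-D3(BJ)/def2-SVP, in electronic energy, raises the barrier, counted from the separated molecules, by 2.1 kcal/mol. For acetonitrile, going from the gas phase to a conductor-like polarizable continuum model of acetonitrile at B3LYP-D3(BJ)/def2-SVP, in electronic energy, raises the barrier, counted from the separated molecules, by 2.3 kcal/mol, and going from the gas phase to the SMD (solvation model based on density) continuum model of acetonitrile at B3LYP-D3(BJ)/def2-SVP, in electronic energy, raises the barrier, counted from the separated molecules, by 2.5 kcal/mol.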